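`C/[CH:6]=[CH:5]/[CH2:3][B-:8](F)(F)[N+:7](C1OCCO1)=[CH2:9]`

The ring in which the bonds change has six atoms, B8, N7, C9, C6, C5 and C3, and it is still open between C6 and C9 in the reactant of this step, which already has the bond from N7 to B8 and the chain of carbons from C3 to C6: `C/[CH:6]=[CH:5]/[CH2:3][B-:8](F)(F)[N+:7](C1OCCO1)=[CH2:9]>>C[C@@H:6]([CH2:9][N:7](C1OCCO1)[B:8](F)F)[CH:5]=[CH2:3]`. The step drawn here, read from left to right, is a transfer of the allyl group from boron to the imine carbon within the adduct of an allylborane with an imine, over a ring of six, giving an aminoborane. In the drawing, B8 bears two fluorine atoms and the negative formal charge, while N7 bears the positive one and a saturated five-membered ring holding two oxygen atoms. The methyl group stands on C6. C6-C9 forms and C3-B8 breaks. C5-C3 rises to a double bond, while C6-C5 and N7-C9 each drop to a single bond. The drawing leaves several questions open. How long are the two reacting bonds at the saddle point, how far has each come, and how high is the barrier?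

The optimised saddle point is a chair and has C6-C9 at 2.10 Å and C3-B8 at 1.78 Å at the transition state. The ends of the path supply the reference values, C3-B8 at 1.64 Å at the reactant end of the path and C6-C9 at 1.55 Å at the product end of the path. For the progress of each bond, charges are IAO charges and bond orders are Wiberg bond orders in the IAO basis, at B3LYP-D3(BJ)/def2-SVP. C6-C9 has covered 40% of the way to its product bond order at the transition state, and C3-B8 has covered 27% of the way to its product bond order. Across the three carbons of the allyl group, the saddle point has a bond order of 1.28 for C5-C3 and a bond order of 1.45 for C6-C5. Where on the path does this structure lie? The two forming and breaking bonds have made 34% of their change in bond order on average, and the saddle point is early. Along the path the bonds change in one stage.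

What remains is the energy. Throughout, energies are given in electronic energy at ωB97M-V/def2-TZVP//B3LYP-D3(BJ)/def2-SVP in the gas phase and a barrier is counted from the reactant at its lowest located minimum, unless something else is named. The calculation yields a 6.6 kcal/mol barrier at ωB97M-V/def2-TZVP//B3LYP-D3(BJ)/def2-SVP in the gas phase, in electronic energy, above the reactant at its lowest located minimum. Where does the step end? The path closes with a -27.3 kcal/mol reaction energy at ωB97M-V/def2-TZVP//B3LYP-D3(BJ)/def2-SVP in the gas phase, in electronic energy, between the reactant and the product, each at its lowest located minimum.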